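The bonds to be made and broken stand in the labelled reaction `C[C:9](=O)[O:8]/[CH:4]=[CH:3]\[C:7](c1ccccc1)=[O:2]>>C[C:9](=O)[O:2]/[C:7](c1ccccc1)=[CH:3]\[CH:4]=[O:8]`: O2-C9 forms and O8-C9 breaks.

What are the two molecules at the ends of this arrow? The reactant `C[C:9](=O)[O:8]/[CH:4]=[CH:3]\[C:7](=[O:2])c1ccccc1` is an enol ester. C4 carries O8, O8 carries the acyl carbon C9, and C4 is joined by a double bond to C3. C3 is in turn joined to the ketone carbon C7, whose carbonyl oxygen is O2. The product `C[C:9](=O)[O:2]/[C:7](=[CH:3]\[CH:4]=[O:8])c1ccccc1` is again an enol ester, but with its parts exchanged. O2 now carries C9, C7 is the enol carbon, and C4 with O8 forms an aldehyde group.

As drawn, from left to right, this step is a 1,5-shift of an acyl group between the two oxygens of an enol ester of a 1,3-dicarbonyl compound.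

What happens along the chain of atoms between the two oxygens? That chain runs O2, C7, C3, C4, O8, and each of its four bonds changes as drawn. C7-C3 rises to a double bond, and O2-C7 drops to a single bond. C4-O8 rises to a double bond, and C3-C4 drops to a single bond. The double bond between carbons thus stands one position along the chain in the product, and the carbonyl group has moved to the opposite end of it.

Which groups sit on the reacting atoms? C9 bears a methyl group and a carbonyl oxygen without a label, and it keeps both through the step. C7 bears the phenyl group on both sides of the arrow. C3 and C4 each carry one hydrogen, on both sides too. As drawn, O8 and C7 stand on the same side of the double bond in the reactant, and O2 and C4 stand on the same side of the double bond in the product.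

How do the two ends compare as drawn? Each holds one acyl group on an oxygen, one double bond between carbons and one carbonyl group in the chain. In the reactant the carbonyl carbon bears the phenyl group. In the product it bears a hydrogen.

Counted from the minimum at the reactant end of the path, the energies are electronic, at B3LYP-D3(BJ)/def2-SVP in the gas phase; how far a bond has come is measured by the share made of its change in Wiberg bond order from end to end of the path. 12.0 kcal/mol is the barrier, -0.1 kcal/mol the reaction energy. The saddle point in numbers: O2-C9 1.76 Å (bond order 0.46) and O8-C9 1.76 Å (bond order 0.45).

At the saddle point the two forming and breaking bonds have come 50% of their way on the mean; its class, 73 steps computed alike, has a median of 50%, with eight of ten from 49% to 51%: this step lies at that median. Cut in two at their median reaction energy, +0.3 kcal/mol, these steps part so: the half with the lower reaction energies has its saddle points at a median of 50%, the other half at 51%: in this class the two halves do not part clearly; this step is of the half with the lower reaction energies. Over 87 classes computed alike the classes' saddle points lie at a median of 27% in the most downhill third of the classes, by their median reaction energies (-107.9 kcal/mol to -31.5 kcal/mol), of 39% in the middle third and of 51% in the third at the uphill end (-9.5 kcal/mol to +39.7 kcal/mol); this step's class, at +0.3 kcal/mol, stands in the last third; for related steps textbooks know this direction, the more downhill the earlier the saddle point, as the Hammond postulate.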